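The same two molecules start all four paths: the nitrile oxide `N#C[C:4]#[N+:2][O-:7]`, with a cyano group on C4, and the six-membered ring `COC(=O)[C:9]1=[CH:10]C(=O)C=CC1=O`, which has two ketone carbonyl groups and an ester group on C9. What differs is where the nitrile oxide adds. The ring offers two carbon-carbon double bonds. C9-C10 bears the ester group at C9. The other one, labelled in `COC(=O)C1=CC(=O)[CH:8]=[CH:3]C1=O`, is C8-C3, and a hydrogen stands on each of its carbons. Each double bond can take the C4 and O7 ends of the nitrile oxide in two orientations: four paths in all.

Path 2 is drawn as `N#C[C:4]#[N+:2][O-:7].COC(=O)[C:9]1=[CH:10]C(=O)C=CC1=O>>COC(=O)[C@@:9]12C(=O)C=CC(=O)[C@@H:10]1[C:4](C#N)=[N:2][O:7]2`: C4-C10 and O7-C9 form, and the oxygen ends up on the ester-bearing carbon. Path 3, `N#C[C:4]#[N+:2][O-:7].COC(=O)C1=CC(=O)[CH:8]=[CH:3]C1=O>>COC(=O)C1=CC(=O)[C@@H:8]2[C:4](C#N)=[N:2][O:7][C@@H:3]2C1=O`, goes to the other double bond: C4-C8 and O7-C3 form. Path 4, `N#C[C:4]#[N+:2][O-:7].COC(=O)C1=CC(=O)[CH:8]=[CH:3]C1=O>>COC(=O)C1=CC(=O)[C@H:8]2[O:7][N:2]=[C:4](C#N)[C@H:3]2C1=O`, turns that orientation round: C4-C3 and O7-C8 form. Path 1, `N#C[C:4]#[N+:2][O-:7].COC(=O)[C:9]1=[CH:10]C(=O)C=CC1=O>>COC(=O)[C@@:9]12C(=O)C=CC(=O)[C@@H:10]1[O:7][N:2]=[C:4]2C#N`, returns to C9-C10 in the opposite sense to path 2: C4-C9 and O7-C10 form, and C4 ends up on the ester-bearing carbon. C9-C10 drops to a single bond on path 1 and on path 2, and C8-C3 drops to a single bond on path 3 and on path 4. In every product, C4 keeps its cyano group, N2 stands doubly bonded to C4 and singly to O7, and these atoms close a five-membered ring with the two carbons of the reacting double bond. At each transition state the reacting atoms form a ring of five atoms. On path 1 and on path 2 that transition state is s-cis: the non-reacting exocyclic carbonyl group on C9 has its oxygen on the same side of its bond to C9 as the double bond C9-C10.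

Three questions stand open. How far have the new bonds come at each transition state? How high is each barrier from the common zero? And do the four barriers come apart at all?

On how far a bond has come, the bond orders are of Wiberg's kind, in the IAO basis, at B3LYP-D3(BJ)/def2-SVP. For the heights, the level is ωB97M-V/def2-TZVP//B3LYP-D3(BJ)/def2-SVP in the gas phase, the energies are given in electronic energy and a barrier is counted from the separated molecules, unless something else is named.

Take path 2. Of its two new bonds, C4-C10 stands at 35% of its change in bond order at the transition state of path 2, and O7-C9 stands at 21% of its change in bond order. In the calculation this path has a barrier of 11.1 kcal/mol in electronic energy above the separated molecules at ωB97M-V/def2-TZVP//B3LYP-D3(BJ)/def2-SVP in the gas phase on path 2. Across the whole step it comes to a reaction energy of -43.2 kcal/mol in electronic energy between the separate, relaxed molecules of the two sides at ωB97M-V/def2-TZVP//B3LYP-D3(BJ)/def2-SVP in the gas phase on path 2.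

Path 3 opens the other double bond. Here C4-C8 stands at 31% of its change in bond order at the transition state of path 3, and O7-C3 stands at 24% of its change in bond order. Path 3 shows a barrier of 12.2 kcal/mol in electronic energy above the separated molecules at ωB97M-V/def2-TZVP//B3LYP-D3(BJ)/def2-SVP in the gas phase on path 3. The step comes to a reaction energy of -42.1 kcal/mol in electronic energy between the separate, relaxed molecules of the two sides at ωB97M-V/def2-TZVP//B3LYP-D3(BJ)/def2-SVP in the gas phase on path 3.

Path 4 reverses the orientation on that double bond. For its new bonds, C4-C3 stands at 32% of its change in bond order at the transition state of path 4, and O7-C8 stands at 24% of its change in bond order. The computed structures give path 4 a barrier of 11.8 kcal/mol in electronic energy above the separated molecules at ωB97M-V/def2-TZVP//B3LYP-D3(BJ)/def2-SVP in the gas phase on path 4. Its step comes to a reaction energy of -42.0 kcal/mol in electronic energy between the separate, relaxed molecules of the two sides at ωB97M-V/def2-TZVP//B3LYP-D3(BJ)/def2-SVP in the gas phase on path 4.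

Path 1 remains. Of its new bonds, C4-C9 stands at 31% of its change in bond order at the transition state of path 1, and O7-C10 stands at 28% of its change in bond order. Path 1 has a barrier of 12.0 kcal/mol in electronic energy above the separated molecules at ωB97M-V/def2-TZVP//B3LYP-D3(BJ)/def2-SVP in the gas phase on path 1. For the whole step the calculation arrives at a reaction energy of -42.3 kcal/mol in electronic energy between the separate, relaxed molecules of the two sides at ωB97M-V/def2-TZVP//B3LYP-D3(BJ)/def2-SVP in the gas phase on path 1.

Now the four barriers side by side. The series spans a range of 1.1 kcal/mol between the lowest and the highest value of the barrier in electronic energy above the separated molecules at ωB97M-V/def2-TZVP//B3LYP-D3(BJ)/def2-SVP in the gas phase in the series. Set path 2 beside path 4: the barrier in electronic energy above the separated molecules at ωB97M-V/def2-TZVP//B3LYP-D3(BJ)/def2-SVP in the gas phase of path 2 and that of path 4 lie 0.7 kcal/mol apart, which counts as about the same. Path 2 and path 4 lie too close to name a winner. Beside path 1 the comparison runs likewise: the barrier in electronic energy above the separated molecules at ωB97M-V/def2-TZVP//B3LYP-D3(BJ)/def2-SVP in the gas phase of path 2 and that of path 1 lie 0.9 kcal/mol apart, which counts as about the same. Against path 3, going from path 3 to path 2 lowers the barrier in electronic energy above the separated molecules at ωB97M-V/def2-TZVP//B3LYP-D3(BJ)/def2-SVP in the gas phase by 1.1 kcal/mol, from 12.2 kcal/mol to 11.1 kcal/mol. Among the remaining pairs, the barrier in electronic energy above the separated molecules at ωB97M-V/def2-TZVP//B3LYP-D3(BJ)/def2-SVP in the gas phase on path 1, 12.0 kcal/mol, and that on path 3, 12.2 kcal/mol, are about the same. Also, the barrier in electronic energy above the separated molecules at ωB97M-V/def2-TZVP//B3LYP-D3(BJ)/def2-SVP in the gas phase on path 3, 12.2 kcal/mol, and that on path 4, 11.8 kcal/mol, are about the same.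

What sets the four transition states apart? Where on the path do they stand? The transition state is early in all four paths. And how evenly do the two new bonds go? In rising order of the synchronicity at the transition state: path 2, 0.76; path 4, 0.86, and path 3, 0.87, about the same; path 1, 0.95.

For comparison, path 2 has a barrier of 7.2 kcal/mol in electronic energy above the separated molecules at B3LYP-D3(BJ)/def2-SVP in the gas phase on path 2, and path 3 has a barrier of 9.0 kcal/mol in electronic energy above the separated molecules at B3LYP-D3(BJ)/def2-SVP in the gas phase on path 3. Path 4 has a barrier of 8.5 kcal/mol in electronic energy above the separated molecules at B3LYP-D3(BJ)/def2-SVP in the gas phase on path 4, and path 1 has a barrier of 8.3 kcal/mol in electronic energy above the separated molecules at B3LYP-D3(BJ)/def2-SVP in the gas phase on path 1.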